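`C[Se@:2](=[O:5])[C:1](C)(Cc1cccnc1)[CH3:7]>>C[Se:2][OH:5].C[C:1](Cc1cccnc1)=[CH2:7]`

`C[Se@:2](=[O:5])[C:1](C)(Cc1c(F)c(F)c(F)c(F)c1F)[CH3:7]>>C[Se:2][OH:5].C[C:1](Cc1c(F)c(F)c(F)c(F)c1F)=[CH2:7]`

The two reactions shown share their class: either one, taken from left to right as drawn, is a selenoxide syn elimination.

The single change between the two structures is the ring: the 3-pyridyl member carries a 3-pyridyl group at the position where the pentafluorophenyl member carries a pentafluorophenyl group. The left-hand side of each reaction holds one molecule, a selenoxide. Its selenium atom, Se2, bears a methyl group, a double bond to the oxygen atom O5, and a bond to the quaternary carbon C1. C1 bears a plain methyl group, the methyl carbon C7 with its hydrogen H7, and a methylene group that links it to the ring. The right-hand side of each reaction holds two molecules. In one, the methylselenyl unit of Se2 is bonded to O5, and O5 bears the former H7. The other is an alkene with C7 as its terminal methylene end and C1 as its inner carbon. In both members the H7-O5 bond forms, the H7-C7 bond breaks, the C1-Se2 bond breaks, Se2-O5 drops to a single bond, and C7-C1 rises to a double bond. The changed group stands further off from these atoms: on each side of each reaction, one methylene carbon lies between the ring and C1, and the ring's attachment carbon is two bonds from C1.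

Right-hand side less left-hand side, taken between the separate, relaxed molecules of the two sides: that is either member's reaction energy; lower means further towards the negative; at 1.0 kcal/mol or less apart, two reaction energies are too close to call; the four numbers rest on the structures optimised at B3LYP-D3(BJ)/def2-SVP; the four reaction energies are electronic energies, computed for the gas phase.

At B3LYP-D3(BJ)/def2-SVP the 3-pyridyl member shows a reaction energy of 4.8 kcal/mol, the pentafluorophenyl member one of 4.2 kcal/mol, 0.6 kcal/mol from each other: no lower member is named.

The 3-pyridyl member's reaction energy at ωB97M-V/def2-TZVP amounts to 3.5 kcal/mol, the pentafluorophenyl member's to 2.0 kcal/mol; the pentafluorophenyl member's reaction energy is the lower of the two, by 1.5 kcal/mol.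

On paper, the pentafluorophenyl member's reaction forwards and the 3-pyridyl member's backwards add up to an exchange, whose energy is the pentafluorophenyl member's reaction energy less the 3-pyridyl member's.

The 3-pyridyl member's reaction energy shifts by -1.3 kcal/mol between B3LYP-D3(BJ)/def2-SVP and ωB97M-V/def2-TZVP; the pentafluorophenyl member's shifts by -2.2 kcal/mol; the difference reads -0.6 kcal/mol at B3LYP-D3(BJ)/def2-SVP and -1.5 kcal/mol at ωB97M-V/def2-TZVP and so changes by 0.9 kcal/mol.

Within the class (75 counted pairs from 78 reactions), the median sizes are 0.6 kcal/mol for the shift of a reaction energy and 0.7 kcal/mol for the change of a difference; in eight pairs out of ten the change stays at 1.4 kcal/mol or less; of 54 pairs with a lower member at B3LYP-D3(BJ)/def2-SVP, that member is still the lower at ωB97M-V/def2-TZVP in 41, the other one in none, and the call is too close in 13; this pair is one of the pairs counted for the class.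

For one more pair from the class, the difference at B3LYP-D3(BJ)/def2-SVP serves as the estimate at ωB97M-V/def2-TZVP, to within 1.4 kcal/mol eight times out of ten; of the 54 ranked pairs the ranking survives in 41; single reaction energies are shifted no more than differences in this class: 0.6 kcal/mol against 0.7 kcal/mol in the median; the accuracy of either level is not what these counts test.

Carried over unchanged, this pair's difference would be off by 0.9 kcal/mol, within the 1.4 kcal/mol allowed; the call is too close at B3LYP-D3(BJ)/def2-SVP; at ωB97M-V/def2-TZVP the lower reaction energy belongs to the pentafluorophenyl member.

How often such an estimate holds was counted on some computed cases of the class; for further cases it may hold less often.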